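On seeing `C/[C:4]([CH3:5])=[CH:8]/[CH:3]=[N:9]/c1ccoc1>>C[C:4](=[CH2:5])/[CH:8]=[CH:3]\[NH:9]c1ccoc1`, the forecaster thought of the hydrogen H5 travelling from the methyl carbon C5 to the imine nitrogen N9. The drawing supplies the connections for that journey. C5 is bonded to C4, C4 is doubly bonded to C8, C8 is singly bonded to C3, C3 is doubly bonded to N9, and N9 carries the furan ring. H5-N9 forms and H5-C5 breaks. In the drawn product C5-C4 and C8-C3 are double bonds, while C4-C8 and C3-N9 are single bonds.

The step drawn here, read from left to right, is a [1,5] sigmatropic shift of hydrogen from a methyl group, cis to the imine carbon and facing the lone pair of nitrogen, to the nitrogen of a 1-azadiene, giving a dienamine.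

The forecaster reasoned that the step would have to pay for pulling H5 away from C5 and for bringing a methyl hydrogen near the nitrogen. It argued that the nitrogen end would lower that cost somewhat, since it should be a good hydrogen acceptor with a directional lone pair. The methyl group on C4 and the furyl group on nitrogen should also stabilise the developing diene and the delocalized lone pair of the product. From these costs and reliefs the forecaster inferred one figure for the barrier. The forecaster assumed that an imine would lie slightly below its enamine tautomer, so that the transition state should be roughly symmetric. It expected H5-N9 at the transition state to be somewhat shorter than H5-C5, since a bond from nitrogen to hydrogen should be shorter at equilibrium than one from carbon to hydrogen. The forecaster concluded that each bond would stand midway between made and broken and that the transition state would be central.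

This discussion now turns to the computed path from `CC(C)=C/C=N/c1ccoc1` to `C=C(C)/C=C\Nc1ccoc1`. In the calculation the path runs in one stage, and the saddle point that connects the two minima has a single imaginary frequency of 1806i cm-1.

The bond being broken comes next, and the optimised structures have H5-C5 at 1.10 Å at the reactant end of the path and H5-C5 at 1.41 Å at the transition state. The forecast of 1.40 Å for H5-C5 is 0.01 Å shorter than the calculated value and counts as a hit.

The bond being made is the counterpart, with H5-N9 at 1.01 Å at the product end of the path and H5-N9 at 1.31 Å at the transition state in the calculated structures. The forecast of 1.33 Å for H5-N9 is 0.02 Å longer than the calculated value and counts as a hit.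

Distances alone leave open how far each bond has travelled, so the discussion needs a second measure. Here by bond order is meant the Wiberg bond order in the IAO basis, by charge the IAO charge, at B3LYP-D3(BJ)/def2-SVP. The four bonds of the chain come in two pairs. The two that gain double-bond character show a C5-C4 bond order of 1.33 at the transition state and a C8-C3 bond order of 1.37. The two that give it up show a C4-C8 bond order of 1.42 and a C3-N9 bond order of 1.47.

Around the migrating hydrogen the saddle point has an H5-N9 bond order of 0.45 and an H5-C5 bond order of 0.44. H5-N9 stands at 50% of its change in bond order, and H5-C5 stands at 54% of its change in bond order. The transfer has a synchronicity of 0.97 at the transition state. At the transition state, H5-C5 and H5-N9 are about equally far along. The blind forecast that the transition state would be central holds: this is a central transition state.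

The charges can be read for the same atoms at both points of the path. The migrating atom appears as H5 with a charge of 0.16 e at the reactant end of the path and H5 with a charge of 0.22 e at the transition state. The receiving atom appears as N9 with a charge of -0.28 e at the reactant end of the path and N9 with a charge of -0.25 e at the transition state.

There remains the height of the climb. Energies are given in electronic energy at ωB97M-V/def2-TZVP//B3LYP-D3(BJ)/def2-SVP in the gas phase and a barrier is counted from the minimum at the reactant end of the path, unless something else is named. The surrounding medium is one variable that the calculation examines. Going from the gas phase to the SMD (solvation model based on density) continuum model of toluene at B3LYP-D3(BJ)/def2-SVP, in electronic energy, moves the barrier, counted from the reactant at its lowest located minimum, by 0.0 kcal/mol: the two values count as about the same. Going from the gas phase to the SMD (solvation model based on density) continuum model of acetonitrile at B3LYP-D3(BJ)/def2-SVP, in electronic energy, moves the barrier, counted from the reactant at its lowest located minimum, by 0.4 kcal/mol: the two values count as about the same.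

The choice of functional and basis set is the other variable. Keeping the structures of the saddle point and of the minima on both sides as B3LYP-D3(BJ)/def2-SVP gave them, the barrier in electronic energy above the minimum at the reactant end of the path in the gas phase is 26.1 kcal/mol at B3LYP-D3(BJ)/def2-SVP, 30.7 kcal/mol at B3LYP/6-31G(d), 25.4 kcal/mol at PBE0-D3(BJ)/def2-TZVP, 29.1 kcal/mol at ωB97X-D/def2-TZVP and 29.7 kcal/mol at ωB97M-V/def2-TZVP. The blind forecast of 30.0 kcal/mol for the barrier in electronic energy above the minimum at the reactant end of the path at ωB97M-V/def2-TZVP//B3LYP-D3(BJ)/def2-SVP in the gas phase lies 0.3 kcal/mol over the calculated value and counts as a hit.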